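`CC(=O)[N-:8]/[N+:3](C)=[N:5]/C.C[C:2]#[C:7]C(F)(F)F>>CC(=O)[N:8]1[N:3](C)[N:5](C)[C:2](C)=[C:7]1C(F)(F)F`

`C/[N:5]=[N+:3](\C)[N-:8]C(=O)C(F)(F)F.C[C:2]#[C:7]C(F)(F)F>>C[N:5]1[N:3](C)[N:8](C(=O)C(F)(F)F)[C:7](C(F)(F)F)=[C:2]1C`

Each of the two reactions drawn here, read from left to right, is a 1,3-dipolar cycloaddition of an azimine to an alkyne.

One change separates the two structures: the group on N8 is acetyl in the acetyl member and trifluoroacetyl in the trifluoroacetyl member. Three fluorines stand in place of the three hydrogens of the acetyl methyl, and the rest of the drawings is identical. Where it sits: the group is bonded directly to N8, an atom that gains a bond. Its carbonyl carbon is the atom on N8, and the methyl or trifluoromethyl group is one atom out from there.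

The azimine is a chain of three nitrogens. N8 carries the acyl group and a formal negative charge, N3 in the middle carries a methyl and a formal positive charge, and N5 at the other end carries a methyl and is double-bonded to N3. The alkyne is the same in both members, with a methyl on C2 and a trifluoromethyl group on C7. Don't mix that trifluoromethyl up with the one in the acyl group.

Two bonds form in both members: N5-C2 and N8-C7. No drawn bond breaks. N5-N3 drops to a single bond, and C2-C7 goes from triple to double. Each product is a neutral ring of five atoms, running N8, N3, N5, C2, C7, with C2-C7 as its one double bond. The substituents stay on their atoms, so N8 of the product carries the acetyl or trifluoroacetyl group.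

The level and the medium stay the same throughout: B3LYP-D3(BJ)/def2-SVP, in the gas phase; for either member a barrier is the height above the separated molecules; which barrier is the lower is said only for gaps over 1.0 kcal/mol; both kinds of energy rest on the geometries computed at B3LYP-D3(BJ)/def2-SVP, and the harmonic frequencies are computed there too; the free energies are for 298.15 K, each molecule taken as an ideal gas at 1 atm; the free energy, unlike the electronic energy, counts that two separate molecules give up free motion to reach one saddle point.

In electronic energy one finds a barrier of 7.0 kcal/mol for the acetyl member and of 7.0 kcal/mol for the trifluoroacetyl member: the two are the same to the tenth, too close to call.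

For the acetyl member the barrier in free energy is 23.5 kcal/mol, for the trifluoroacetyl member it is 21.4 kcal/mol; between the two lies a gap of 2.1 kcal/mol, the trifluoroacetyl member being the lower.

The acetyl member's barrier moves by +16.5 kcal/mol from electronic energy to free energy, the trifluoroacetyl member's by +14.4 kcal/mol; the gap between the two, counted as the trifluoroacetyl member's barrier less the acetyl member's, changes from 0.0 kcal/mol to -2.1 kcal/mol, by 2.1 kcal/mol.

Over 532 counted pairs, made of 359 reactions of this class, a barrier's move has a median size of 13.1 kcal/mol, a gap's move one of 0.5 kcal/mol, and eight of ten gaps move by no more than 1.0 kcal/mol; among the 355 pairs with a called gap in electronic energy the order is the same in free energy for 315, the other way round for 1 and too close to call for 39; this pair is among those counted.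

If a further pair of this class is in question, take the gap in electronic energy as the estimate of the gap in free energy, usually to within 1.0 kcal/mol; a single barrier is another matter: its median move, 13.1 kcal/mol, is at least twice the gap's, 0.5 kcal/mol; how true the harmonic treatment is lies outside these numbers.

With 2.1 kcal/mol, the move of this pair's gap lies beyond the 1.0 kcal/mol that eight of ten keep; too close to call in electronic energy, the pair's order is called in free energy: the trifluoroacetyl member has the lower barrier.

How often such an estimate holds was counted on some computed cases of the class; for further cases it may hold less often.

Outside that comparison, on the same geometries, the more reliable ωB97M-V/def2-TZVP gives electronic barriers of 13.0 kcal/mol for the trifluoroacetyl member and 14.5 kcal/mol for the acetyl member. By those values the trifluoroacetyl member has the lower barrier.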